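Which molecule hands charge to the other in this step? The step as drawn: `Fc1c(F)c(F)c([C:8]#[N+:2][CH2-:5])c(F)c1F.N#CC[N:3]=[CH2:4]>>N#CC[N:3]1[CH2:5][N:2]=[C:8](c2c(F)c(F)c(F)c(F)c2F)[CH2:4]1`. The step drawn here, read from left to right, is a 1,3-dipolar cycloaddition of a nitrile ylide to an imine. Partner A is `[CH2-:5][N+:2]#[C:8]c1c(F)c(F)c(F)c(F)c1F`, which bears N2, C5 and C8, and partner B is `[CH2:4]=[N:3]CC#N`, which bears N3 and C4.

Partner A: C8 carries a phenyl ring with five fluorines and a triple bond to N2, which bears a formal plus; C5, the methylene end on N2, bears a formal minus. Partner B: C4 is a methylene end doubly bonded to N3, and N3 also carries a methylene with the cyano group on it. The product holds a five-membered ring. Two bonds have to form, C8-C4 and C5-N3, and C4-N3 drops to a single bond while C8-N2 drops to a double bond. Still open: how far has each new bond come at the transition state, what does bending each partner cost, and how high is the climb?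

The optimised saddle point has lengths of 2.22 Å for C8-C4 and 2.48 Å for C5-N3 at the transition state. The path ends with C8-C4 measuring 1.53 Å at the product end of the path and C5-N3 measuring 1.47 Å. For how far the bonds have come, note that bond orders are Wiberg bond orders in the IAO basis and charges are IAO charges, at B3LYP-D3(BJ)/def2-SVP. C8-C4 has made 33% of its change in bond order at the transition state, and C5-N3 has made 21% of its change in bond order. On average the two forming bonds stand at 27% of their change in bond order, and the transition state is early. The pair comes with a synchronicity of 0.76 at the transition state. Of the bonds already present, the calculation has a bond order of 1.65 for C4-N3 at the transition state and a bond order of 1.55 for C5-N2.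

Now the charge: which way does it run? Partner A has given up 0.20 e of charge at the transition state, and partner B has taken up 0.20 e of charge at the transition state. For the frontier orbitals, the gap from the HOMO of partner B to the LUMO of partner A at B3LYP-D3(BJ)/def2-SVP, 5.5 eV, is larger than the gap from the HOMO of partner A to the LUMO of partner B at B3LYP-D3(BJ)/def2-SVP, 4.9 eV.

On to energies: energies are given in electronic energy at ωB97M-V/def2-TZVP//B3LYP-D3(BJ)/def2-SVP in the gas phase and a barrier is counted from the separated molecules, unless something else is named. What does bending each partner cost? The electronic distortion energy of partner B at B3LYP-D3(BJ)/def2-SVP in the gas phase, 6.9 kcal/mol, is smaller than that of partner A, 9.9 kcal/mol. The distorted partners then meet with an electronic interaction energy of -18.9 kcal/mol between the two distorted partners at the transition state at B3LYP-D3(BJ)/def2-SVP in the gas phase.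

How high is the climb? In the calculation the saddle point carries a barrier that comes to 1.0 kcal/mol above the separated molecules, in electronic energy at ωB97M-V/def2-TZVP//B3LYP-D3(BJ)/def2-SVP in the gas phase. Its other reference point gives a barrier that comes to 8.4 kcal/mol above the complex of the two partners, in electronic energy at ωB97M-V/def2-TZVP//B3LYP-D3(BJ)/def2-SVP in the gas phase. Where does the step end? It ends with a reaction energy that comes to -68.2 kcal/mol between the separate, relaxed molecules of the two sides, in electronic energy at ωB97M-V/def2-TZVP//B3LYP-D3(BJ)/def2-SVP in the gas phase.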